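In `[CH:6]#[N+:5][NH-:7].Fc1c(F)c(F)c([C:4]#[CH:2])c(F)c1F>>Fc1c(F)c(F)c(-[c:4]2[nH:7][n:5][cH:6][cH:2]2)c(F)c1F` the alkyne carbon C4 carries the pentafluorophenyl group, and its neighbour C2 carries a hydrogen. The second member puts the 4-bromophenyl group on the same carbon, in `[CH:2]#[C:4]c1ccc(Br)cc1`, and the partner `[CH:6]#[N+:5][NH-:7]` stays as it is. Two bonds form, C6-C2 and N7-C4, and a ring of five atoms closes. The group that varies sits on C4, an atom that gains a bond; C2, the other alkyne carbon, gains one too. The pentafluorophenyl ring bears fluorine on all five free positions, and the 4-bromophenyl ring bears one bromine opposite the alkyne.

The forecaster reasoned that the dipole would be the donor partner, with N7 as its electron-rich end. The rate should then depend mainly on how low the alkyne could bring its empty frontier orbital. The forecaster judged that the 4-bromophenyl group would leave the alkyne close to unsubstituted phenylacetylene. The five fluorines were expected to pull density out of the triple bond and to lower that orbital markedly. That change should strengthen the interaction between the partners and bring the barrier down. The forecaster expected the pentafluorophenyl member to have the lower barrier, and it guessed a size for the gap as well.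

Here the level is ωB97M-V/def2-TZVP//B3LYP-D3(BJ)/def2-SVP in the gas phase, energies are told in electronic energy and a barrier is measured from the separated molecules, save where something else is named. On the ordering of the two members, the blind forecast that the pentafluorophenyl member would have the lower barrier holds: the barrier in electronic energy above the separated molecules at ωB97M-V/def2-TZVP//B3LYP-D3(BJ)/def2-SVP in the gas phase for the 4-bromophenyl member, 8.6 kcal/mol, is higher than that for the pentafluorophenyl member, 7.4 kcal/mol. The blind forecast of 2.0 kcal/mol for the gap by which the pentafluorophenyl member would lie below the other, both barriers taken in electronic energy above the separated molecules at ωB97M-V/def2-TZVP//B3LYP-D3(BJ)/def2-SVP in the gas phase, came out 0.8 kcal/mol too large, which counts as a hit. In the calculation, the barrier in electronic energy above the separated molecules at ωB97M-V/def2-TZVP//B3LYP-D3(BJ)/def2-SVP in the gas phase of the 4-bromophenyl member lies 1.2 kcal/mol above that of the pentafluorophenyl member.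

At the transition state of each member the reacting atoms form a ring of five atoms. The new bond at the carbon with the varied group is N7-C4, and the other new bond is C6-C2. For how far these bonds have come, the bond orders are of Wiberg's kind, in the IAO basis, at B3LYP-D3(BJ)/def2-SVP. The two members are about the same in the C6-C2 distance, the N7-C4 distance, the share of its change in bond order that C6-C2 has made and the share of its change in bond order that N7-C4 has made, all at the transition state. The transition state is early in both members.

The step ends in `Fc1c(F)c(F)c(-[c:4]2[cH:2][cH:6][n:5][nH:7]2)c(F)c1F` and `Brc1ccc(-[c:4]2[cH:2][cH:6][n:5][nH:7]2)cc1`, with N5-N7, C6-N5 and C2-C4 as bonds of the new ring. For the step as a whole, the reaction energy in electronic energy between the separate, relaxed molecules of the two sides at ωB97M-V/def2-TZVP//B3LYP-D3(BJ)/def2-SVP in the gas phase for the 4-bromophenyl member, -111.3 kcal/mol, is higher than that for the pentafluorophenyl member, -112.6 kcal/mol. For the method that supplied the geometries, the barrier in electronic energy above the separated molecules at B3LYP-D3(BJ)/def2-SVP in the gas phase for the 4-bromophenyl member, 5.3 kcal/mol, is higher than that for the pentafluorophenyl member, 3.7 kcal/mol.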